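The bonds to be made and broken between the labelled atoms stand in the reaction as drawn: `O=[C:7]=[CH:3]/[CH:2]=[CH:5]\[CH:6]=[CH:1]/C1OCCO1>>O=[C:7]1[CH:3]=[CH:2][CH:5]=[CH:6][C@H:1]1C1OCCO1`. The step drawn here, read from left to right, is a six-electron ring closure of a dienylketene to a cyclohexa-2,4-dienone. The left side is an open chain that runs C7, C3, C2, C5, C6, C1. C7 is the central carbon of the ketene group, doubly bonded to its oxygen and to C3. C2-C5 and C6-C1 are drawn as double bonds, and C3 and C6 are drawn on the same side of C2-C5. The chain end carries a five-membered ring of three carbons and two oxygens, joined through the ring carbon between the two oxygens. C1 also bears one hydrogen. The right side is a six-membered ring of carbon atoms with a ketone group. C7-C1 forms and closes that ring, and no bond breaks as drawn. C7-C3 drops to a single bond, C2-C5 drops to a single bond and C6-C1 drops to a single bond, while C3-C2 rises to a double bond and C5-C6 rises to a double bond. In the product, C1 bears the oxygen-containing ring substituent, one hydrogen, C6 and C7, and is drawn as a stereocentre of one defined configuration. Each reaction energy is taken between the minima at the two ends of the path; the comparison is of electronic energies in the gas phase; only the level of the energy changes: the geometries are those of B3LYP-D3(BJ)/def2-SVP. At B3LYP-D3(BJ)/def2-SVP this step's reaction energy is -28.1 kcal/mol; at B3LYP-D3(BJ)/def2-TZVP it is -25.3 kcal/mol; that is a shift of +2.8 kcal/mol. In this class, with 67 steps counted, the same change of level shifts the reaction energy by +2.7 kcal/mol in the median, by +2.2 kcal/mol to +3.1 kcal/mol in eight of ten; among those counted, this step lies inside that span. With a further step of this class in hand, the class's rule gives its reaction energy at B3LYP-D3(BJ)/def2-TZVP as the one at B3LYP-D3(BJ)/def2-SVP plus 2.7 kcal/mol, usually to within 0.5 kcal/mol, as far as that span reaches from the median; what the margin covers is the shift's spread among the counted steps, not the error of either level. This step by the rule: -28.1 kcal/mol plus 2.7 kcal/mol comes to -25.4 kcal/mol, against -25.3 kcal/mol at B3LYP-D3(BJ)/def2-TZVP, 0.1 kcal/mol away, inside the margin.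

How often such an estimate holds was counted on some computed cases of the class; for further cases it may hold less often.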